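`C[CH:5]=[C:2]=[N:8][CH:1]=[O:6]`

The bonds that change in this step lie in a ring of five atoms at the saddle point: C5, C2, N8, C1 and O6. The reactant `C[CH:5]=[C:2]=[N:8][CH:1]=[O:6]` is an open chain. A methyl group stands on C5, C5 is drawn with a double bond to C2, C2 with a double bond to N8, and N8 carries the formyl group made up of C1 and O6. The product `C[CH:5]1[O:6][CH:1]=[N+:8]=[C-:2]1` is a ring as drawn, with a formal negative charge on C2 and a formal positive charge on N8. One bond is made, C5-O6 forms, and none is broken. Along with it, C5-C2 drops to a single bond, C1-O6 drops to a single bond, and C1-N8 rises to a double bond. The whole change reads `C[CH:5]=[C:2]=[N:8][CH:1]=[O:6]>>C[CH:5]1[O:6][CH:1]=[N+:8]=[C-:2]1`.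

The saddle point and the minima on both sides of it were optimised at B3LYP-D3(BJ)/def2-SVP; the other levels considered are single points on those structures. Two questions are open for this case. How high is the barrier to ring closure at each of these levels? By how much does each value differ from that of the level at which the geometries were found?

As a convention for what comes next, energies are given in electronic energy at B3LYP-D3(BJ)/def2-SVP in the gas phase, unless something else is named, and a barrier is counted from the minimum at the reactant end of the path. For the closure of the chain onto O6, the barrier in electronic energy above the minimum at the reactant end of the path in the gas phase, always with the saddle point and the minima on both sides as optimised at B3LYP-D3(BJ)/def2-SVP, comes to 44.5 kcal/mol at B3LYP-D3(BJ)/def2-SVP, 45.7 kcal/mol at B3LYP/def2-SVP, 43.5 kcal/mol at M06-2X/def2-TZVP and 39.1 kcal/mol at ωB97M-V/def2-TZVP.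

The reaction energies deserve a paragraph of their own. The geometry's own level yields a reaction energy in electronic energy between the minima at the two ends of the path at B3LYP-D3(BJ)/def2-SVP in the gas phase that comes to 42.7 kcal/mol. With the dispersion term left out, one obtains a reaction energy in electronic energy between the minima at the two ends of the path at B3LYP/def2-SVP//B3LYP-D3(BJ)/def2-SVP in the gas phase that comes to 43.8 kcal/mol. The next level in the series returns a reaction energy in electronic energy between the minima at the two ends of the path at M06-2X/def2-TZVP//B3LYP-D3(BJ)/def2-SVP in the gas phase that comes to 38.8 kcal/mol. The fourth level has a reaction energy in electronic energy between the minima at the two ends of the path at ωB97M-V/def2-TZVP//B3LYP-D3(BJ)/def2-SVP in the gas phase that comes to 35.2 kcal/mol.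

What remains is the set of shifts in the barrier, taken in the same order of levels. As for the dispersion term, at B3LYP-D3(BJ)/def2-SVP, in electronic energy, the D3(BJ) dispersion term lowers the barrier, counted from the minimum at the reactant end of the path, by 1.2 kcal/mol. Turning to the single points with the triple-zeta basis, set against B3LYP-D3(BJ)/def2-SVP, M06-2X/def2-TZVP//B3LYP-D3(BJ)/def2-SVP moves the barrier, counted from the minimum at the reactant end of the path, by 1.0 kcal/mol, which counts as about the same, both in electronic energy in the gas phase. Finally, set against B3LYP-D3(BJ)/def2-SVP, ωB97M-V/def2-TZVP//B3LYP-D3(BJ)/def2-SVP lowers the barrier, counted from the minimum at the reactant end of the path, by 5.4 kcal/mol, both in electronic energy in the gas phase.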